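`CC(=O)OC[C@:2]1(C(F)(F)F)[CH2:4][C:5](=O)[O:8]1>>CC(=O)OC[C:2](C(F)(F)F)=[O:8].O=[C:5]=[CH2:4]`

`O=[C:5]1[CH2:4][C@:2](c2ccc(Br)cc2)(C(F)(F)F)[O:8]1>>O=[C:5]=[CH2:4].FC(F)(F)[C:2](c1ccc(Br)cc1)=[O:8]`

Taken from left to right as drawn, the one reaction is a [2+2] cycloreversion of a beta-lactone to a ketene and a carbonyl compound and so is the other.

One group separates the two structures: the acetoxymethyl member carries an acetoxymethyl group on C2 where the 4-bromophenyl member carries a 4-bromophenyl group. The left-hand side of each reaction is a single molecule, a beta-lactone with a four-membered ring. Its ring runs from C2 to C4, from C4 to C5, from C5 to O8 and from O8 back to C2; C2 bears a trifluoromethyl group as well as the varied group, C4 is a methylene carbon, and C5 is the carbonyl carbon of the lactone. The right-hand side of each reaction holds two separate molecules: ketene, made up of C4, C5 and the oxygen on C5, and a trifluoromethyl ketone, whose carbonyl group is C2 and O8. In both reactions the bonds C4-C2 and O8-C5 break, and the ring is gone. C4-C5 rises to a double bond, and C2-O8 rises to a double bond. The varied group stands directly on C2, an atom whose bonds change, on each side: on a ring carbon of the lactone at the left, on the carbonyl carbon of the ketone at the right. In the acetoxymethyl member the atom bound to C2 is the methylene carbon of the group, and the ester function lies further off, attached through that carbon. In the 4-bromophenyl member the atom bound to C2 is a carbon of the benzene ring, and the bromine lies further off, at the para position of that ring.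

Structures are not part of the comparison: reactants and products are the gas-phase ones in both media; right-hand side less left-hand side, taken between the separate, relaxed molecules of the two sides: that is either member's reaction energy; the four reaction energies are electronic energies, computed at B3LYP-D3(BJ)/def2-SVP; a difference of 1.0 kcal/mol or less is too close to call; above that, the lower reaction energy is the more negative or less positive one.

In the gas phase, 36.4 kcal/mol is computed as the reaction energy of the acetoxymethyl member, 30.4 kcal/mol as that of the 4-bromophenyl member; the two differ by 6.0 kcal/mol, with the 4-bromophenyl member the lower.

The reaction energies in a conductor-like polarizable continuum model of toluene are 36.0 kcal/mol (the acetoxymethyl member) and 30.8 kcal/mol (the 4-bromophenyl member): a difference of 5.2 kcal/mol, and the 4-bromophenyl member lies lower.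

The 4-bromophenyl member's reaction energy less the acetoxymethyl member's equals the energy of an exchange on paper, in which the 4-bromophenyl member's reaction runs forwards and the acetoxymethyl member's backwards.

Putting the conductor-like model of toluene in place of the gas phase shifts the acetoxymethyl member's reaction energy by -0.4 kcal/mol and the 4-bromophenyl member's by +0.4 kcal/mol; with its sign, the difference is -6.0 kcal/mol before and -5.2 kcal/mol after the change, 0.8 kcal/mol apart.

The count for this class covers 170 pairs built from 138 reactions: the median sizes are 0.2 kcal/mol for the shift of a reaction energy and 0.2 kcal/mol for the change of a difference; in eight pairs out of ten the change stays at 0.5 kcal/mol or less; 136 pairs can be ranked in the gas phase, and in the conductor-like model of toluene the ranking is unchanged in 135, reversed in none and lost, as too close, in 1; this pair is part of that count.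

If a further pair from the class is to be judged, no correction is applied: the difference in the gas phase is taken over in the conductor-like model of toluene, and eight times out of ten that misses by 0.5 kcal/mol or less; of the 136 ranked pairs the ranking survives in 135; for a single reaction energy the median shift, 0.2 kcal/mol, is not above the 0.2 kcal/mol by which a difference changes; agreement between the two settings is counted; the accuracy of the continuum model is a separate matter.

For this pair the rule is off by 0.8 kcal/mol, a miss outside the 0.5 kcal/mol that covers eight pairs in ten; in the gas phase as in the conductor-like model of toluene, the lower reaction energy belongs to the 4-bromophenyl member.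

How often such an estimate holds was counted on some computed cases of the class; for further cases it may hold less often.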